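`C[c:3]1[n:2][n:10][cH:8][n:9][n:5]1.c1cncc([C:6]#[CH:7])c1>>C[C@@:3]12[N:2]=[N:10][C@@H:8]([N:9]=[N:5]1)[C:6](c1cccnc1)=[CH:7]2`

`C[c:3]1[n:2][n:10][cH:8][n:9][n:5]1.[CH:7]#[CH:6]>>C[C@@:3]12[N:2]=[N:10][C@@H:8]([N:9]=[N:5]1)[CH:6]=[CH:7]2`

As drawn, from left to right, either reaction is a Diels-Alder reaction of an azine with an alkyne.

The single change between the two structures is the group on C6 of the alkyne: the 3-pyridyl member carries a 3-pyridyl group there, the hydrogen member a hydrogen atom. The azine is the same in both members, a six-membered ring of four nitrogen atoms and two carbon atoms with one methyl substituent. Its ring runs C3, N2, N10, C8, N9, N5; C3 bears the methyl group, C8 bears a hydrogen atom, and the two carbons lie opposite each other. The alkyne supplies C6 and C7, joined by a triple bond, and C7 bears a hydrogen atom in both members. Two carbon-carbon bonds form, C3-C7 and C8-C6. The changed group thus stands directly on C6, an atom that gains a bond. In the 3-pyridyl member, the pyridine ring is attached to C6 through a ring carbon separated from the ring nitrogen by one further carbon, and that nitrogen lies further off. The triple bond C7-C6 becomes a double bond. C3-N5, C3-N2, N9-C8 and N10-C8 drop to single bonds, while N5-N9 and N2-N10 rise to double bonds. Each product is a bicycle with bridgeheads C3 and C8, linked by three bridges of two atoms each: N2-N10, N5-N9 and C7-C6. All four nitrogen atoms remain in it.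

Each structure is the one optimised at B3LYP-D3(BJ)/def2-SVP, whatever the level of its energy; electronic energy and the gas phase apply to every barrier here; a gap is called only where it is larger than 1.0 kcal/mol; either member's barrier starts from the separated molecules.

At M06-2X/def2-TZVP, the 3-pyridyl member has a barrier of 18.6 kcal/mol and the hydrogen member one of 17.4 kcal/mol: the two lie 1.2 kcal/mol apart, and the hydrogen member has the lower barrier.

At ωB97M-V/def2-TZVP one finds a barrier of 18.2 kcal/mol for the 3-pyridyl member and of 17.9 kcal/mol for the hydrogen member; with 0.3 kcal/mol between the two, the barriers are too close to call.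

Between M06-2X/def2-TZVP and ωB97M-V/def2-TZVP the two barriers move by -0.4 kcal/mol (the 3-pyridyl member) and +0.5 kcal/mol (the hydrogen member); the gap between the two, counted as the hydrogen member's barrier less the 3-pyridyl member's, changes from -1.2 kcal/mol to -0.3 kcal/mol, by 0.9 kcal/mol.

With 150 pairs of 119 reactions of this class counted, the median size of a barrier's move is 0.3 kcal/mol, that of a gap's move 0.4 kcal/mol; 0.7 kcal/mol or less is the move of eight gaps in ten; 62 of the pairs have a gap that is called at M06-2X/def2-TZVP: at ωB97M-V/def2-TZVP the order is kept in 49 of these, turned round in none and too close to call in 13; the class's count takes in this pair too.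

With a further pair of the class in view, the gap at ωB97M-V/def2-TZVP is estimated as the gap at M06-2X/def2-TZVP, plus or minus 0.7 kcal/mol in eight cases of ten; a single barrier moves no further here than a gap: 0.3 kcal/mol in the median against 0.4 kcal/mol; what is counted is what the change of level does to a pair's gap, not the error of either level.

Here the gap moves by 0.9 kcal/mol, which is beyond the allowance of 0.7 kcal/mol; the pair's order, called at M06-2X/def2-TZVP, comes too close to call at ωB97M-V/def2-TZVP.

How often such an estimate holds was counted on some computed cases of the class; for further cases it may hold less often.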